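Two molecules meet here, and the groups on their reacting atoms can be read straight from the drawings. In `CC(=O)[N-:5][N+:2](C)=[CH2:7]` the anionic nitrogen N5 carries the acetyl group, the cationic nitrogen N2 carries a methyl group, and C7 is an unsubstituted methylene end, doubly bonded to N2. In `C[C:6]#[C:1]CC#N` the triple bond joins C6, which bears a methyl group, to C1, which bears a cyanomethyl group. The cyano group stands one methylene away from C1.

Two bonds form on each path, and the two alkyne carbons can meet the two ends of the partner in two ways. Path 1 joins C7 to C6 and N5 to C1, as drawn in `CC(=O)[N-:5][N+:2](C)=[CH2:7].C[C:6]#[C:1]CC#N>>CC(=O)[N:5]1[N:2](C)[CH2:7][C:6](C)=[C:1]1CC#N`. Path 2 joins C7 to C1 and N5 to C6, as drawn in `CC(=O)[N-:5][N+:2](C)=[CH2:7].C[C:6]#[C:1]CC#N>>CC(=O)[N:5]1[N:2](C)[CH2:7][C:1](CC#N)=[C:6]1C`. The products are `CC(=O)[N:5]1[C:1](CC#N)=[C:6](C)[CH2:7][N:2]1C` on path 1 and `CC(=O)[N:5]1[C:6](C)=[C:1](CC#N)[CH2:7][N:2]1C` on path 2, each a five-membered ring holding both nitrogens. On path 1 the cyanomethyl group stands on the ring carbon bonded to N5, and on path 2 the methyl group stands there.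

The forecaster mistook C7 for the partner's nucleophilic end, which in this azomethine imine is the anionic nitrogen N5. It reasoned that the cyano group would act through the methylene by induction and would leave C1 slightly electron-poor relative to C6, a ranking that is probably mistaken, as such a pull tends to leave the far carbon, C6, the more electron-poor one. From these premises the forecaster argued that the supposed bias would favour pairing C7 with C1. The forecaster argued that the cyanomethyl group would carry a mild penalty beside the acetyl group on N5 in path 1. The forecaster thought that both effects would be small, and it expected that path 2 would have the lower barrier by a small margin.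

What follows is electronic energy at ωB97M-V/def2-TZVP on geometries from B3LYP-D3(BJ)/def2-SVP in the gas phase, with each barrier counted from the separated molecules, wherever nothing else is named. Concerning the direction of the gap, the blind forecast that path 2 would have the lower barrier does not hold: the barrier in electronic energy above the separated molecules at ωB97M-V/def2-TZVP//B3LYP-D3(BJ)/def2-SVP in the gas phase on path 1, 11.9 kcal/mol, is lower than that on path 2, 13.7 kcal/mol. The blind forecast of 1.2 kcal/mol for the gap by which path 2 would lie below the other, both barriers taken in electronic energy above the separated molecules at ωB97M-V/def2-TZVP//B3LYP-D3(BJ)/def2-SVP in the gas phase, came out 3.0 kcal/mol too large.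

Now the transition states. The bond orders are of Wiberg's kind, in the IAO basis, at B3LYP-D3(BJ)/def2-SVP. Beyond the two new bonds, the drawings show the same changes on both paths: C7-N2 drops to a single bond, and the triple bond between C6 and C1 becomes a double bond. How far have the new bonds come at each saddle point? The optimised structure of path 1 has lengths of 2.15 Å for C7-C6 and 2.38 Å for N5-C1 at the transition state of path 1. There C7-C6 has made 35% of its change in bond order, and N5-C1 has made 21% of its change in bond order. The saddle point of path 2 shows lengths of 2.17 Å for C7-C1 and 2.39 Å for N5-C6 at the transition state of path 2. Here C7-C1 has made 33% of its change in bond order, and N5-C6 has made 21% of its change in bond order. The transition state is early in both paths.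

Returning to the barriers, path 1 is favoured over path 2, of the paths computed. In the calculation, the barrier in electronic energy above the separated molecules at ωB97M-V/def2-TZVP//B3LYP-D3(BJ)/def2-SVP in the gas phase of path 1 lies 1.8 kcal/mol below that of path 2. A second pair of barriers stands beside these: the barrier in electronic energy above the separated molecules at B3LYP-D3(BJ)/def2-SVP in the gas phase on path 2, 8.1 kcal/mol, and that on path 1, 7.2 kcal/mol, are about the same. Turning to the two products, the reaction energy in electronic energy between the separate, relaxed molecules of the two sides at ωB97M-V/def2-TZVP//B3LYP-D3(BJ)/def2-SVP in the gas phase on path 2, -64.6 kcal/mol, and that on path 1, -64.3 kcal/mol, are about the same.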